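Look first at what is drawn. You have two copies of the same molecule, `O=[C:5]=[CH:1]F` and `O=[C:2]=[CH:8]F`. In each, a carbonyl carbon (C5 in one, C2 in the other) is doubly bonded to oxygen on one side and to a terminal carbon on the other, and that terminal carbon (C1 or C8) carries a fluorine and a hydrogen. What must happen to reach `O=[C:5]1[C@@H:1](F)[C:2](=O)[C@@H:8]1F`? The bond C1-C2 forms and the bond C5-C8 forms. A four-membered ring results, with two carbonyl groups and a fluorine on each of the other two ring carbons. C1-C5 drops to a single bond, and C8-C2 drops to a single bond as well.

What would you expect before seeing any energy? The forecaster reasoned that the terminal carbon of one partner attacks the central carbon of the other. It reasoned that fluorine should pull density from that terminal carbon and so make it a poorer nucleophile. The forecaster concluded that the barrier would lie above that of the parent ketene. For the reaction energy, the forecaster argued that trading two pi bonds of cumulenes for two sigma bonds should release heat even after the cost of a small ring.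

Now you need a convention: unless something else is named, an energy here is an electronic energy at ωB97M-V/def2-TZVP on geometries from B3LYP-D3(BJ)/def2-SVP in the gas phase, and a barrier is counted from the separated molecules. For this saddle point the calculation finds a barrier in electronic energy above the separated molecules at ωB97M-V/def2-TZVP//B3LYP-D3(BJ)/def2-SVP in the gas phase that comes to 8.7 kcal/mol. The blind forecast of 24.0 kcal/mol for the barrier in electronic energy above the separated molecules at ωB97M-V/def2-TZVP//B3LYP-D3(BJ)/def2-SVP in the gas phase lies 15.3 kcal/mol over the calculated value. The two sides of the equation are linked by a reaction energy in electronic energy between the separate, relaxed molecules of the two sides at ωB97M-V/def2-TZVP//B3LYP-D3(BJ)/def2-SVP in the gas phase that comes to -42.2 kcal/mol. On that quantity, the blind forecast of -31.0 kcal/mol for the reaction energy in electronic energy between the separate, relaxed molecules of the two sides at ωB97M-V/def2-TZVP//B3LYP-D3(BJ)/def2-SVP in the gas phase lies 11.2 kcal/mol over the calculated value.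

Is that one barrier the whole story? Walk through the kinds of energy with me. With vibrations in their ground state, going from electronic energy to electronic energy with zero-point energy at B3LYP-D3(BJ)/def2-SVP in the gas phase raises the barrier, counted from the separated molecules, by 1.2 kcal/mol. One step on, going from electronic energy to enthalpy at B3LYP-D3(BJ)/def2-SVP in the gas phase moves the barrier, counted from the separated molecules, by 0.7 kcal/mol, which counts as about the same. Then comes the free energy: going from electronic energy to free energy (harmonic, 1 atm) at B3LYP-D3(BJ)/def2-SVP in the gas phase raises the barrier, counted from the separated molecules, by 12.7 kcal/mol. Treat the soft vibrations differently and going from electronic energy to free energy (low modes after Grimme, 1 atm) at B3LYP-D3(BJ)/def2-SVP in the gas phase raises the barrier, counted from the separated molecules, by 13.3 kcal/mol. What is the standard state? It is the agreed concentration or pressure at which every species is counted, one mole per litre for dissolved species against one atmosphere for a gas. With that change you get a barrier in free energy (harmonic, 1 M) above the separated molecules at ωB97M-V/def2-TZVP//B3LYP-D3(BJ)/def2-SVP in the gas phase that comes to 19.6 kcal/mol.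

From where do you count? The two partners can meet in a complex before they react, and from that zero the same saddle point shows a barrier in electronic energy above the complex of the two partners at ωB97M-V/def2-TZVP//B3LYP-D3(BJ)/def2-SVP in the gas phase that comes to 11.5 kcal/mol.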